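What happens when this sulfur ring opens, and where along the way does the top of the climb lie?

Let us take it in order, from the drawing onward, and begin at the reactant end of the path with the closed ring, `O=[N+]([O-])[C:8]1=[CH:9][CH2:1][S:2][CH:7]=[CH:6]1`. The reactant is a six-membered ring that holds one sulfur atom. S2 is bonded to C1 and to C7. C1 is the saturated ring carbon, with two hydrogens, and its other neighbour is C9. C8 carries the nitro group. The ring has two double bonds, one between C8 and C9 and one between C6 and C7.

Now put the whole change in front of you: `O=[N+]([O-])[C:8]1=[CH:9][CH2:1][S:2][CH:7]=[CH:6]1>>O=[N+]([O-])/[C:8]([CH:9]=[CH2:1])=[CH:6]/[CH:7]=[S:2]`. As drawn, from left to right, this step is a six-electron ring opening of a 2H-thiopyran, in which the bond from sulfur to the saturated ring carbon breaks, to an open-chain thiocarbonyl compound with a cis middle double bond.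

Read the two sides against each other, bond by bond. S2-C1 breaks. With that bond gone the ring is a chain, running C1, C9, C8, C6, C7, S2, with C1 and S2 as its two ends. S2-C7 rises to a double bond. C1-C9 rises to a double bond. C8-C6 rises to a double bond. C9-C8 drops to a single bond. C6-C7 drops to a single bond. The nitro group stays on C8 on both sides of the drawing.

The bond to watch along the path is S2-C1, and the bond orders are of Wiberg's kind, in the IAO basis. Along the path the bonds change in one stage. Where on the path is S2-C1 half changed? S2-C1 is half changed at 47% of the stretch of the path in which the bonds change. Where does the transition state lie? The transition state is reached at 67% of that stretch.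

Heights come next, and energies are given in electronic energy at B3LYP-D3(BJ)/def2-SVP in the gas phase and a barrier is counted from the minimum at the reactant end of the path, unless something else is named. Look now at S2-C1 once more: 67% into the stretch of the path in which the bonds change, the electronic energy at B3LYP-D3(BJ)/def2-SVP in the gas phase stands at 25.4 kcal/mol above the minimum at the reactant end of the path; S2-C1 is 2.65 Å long (bond order 0.29). The climb for this step comes out as a 25.4 kcal/mol barrier above the minimum at the reactant end of the path, in electronic energy at B3LYP-D3(BJ)/def2-SVP in the gas phase. Beside it stands a 33.2 kcal/mol barrier above the minimum at the reactant end of the path, in electronic energy at ωB97M-V/def2-TZVP//B3LYP-D3(BJ)/def2-SVP in the gas phase.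

How far has S2-C1 changed at the transition state? At the transition state the breaking bond stands at 77% of its change in bond order; under 40% counts as early and over 60% as late, so it is late; the per cent of the stretch measures something else, the place on the way.

Then take S2-C1 one more time: 98% into the stretch of the path in which the bonds change, the electronic energy at B3LYP-D3(BJ)/def2-SVP in the gas phase stands at 24.4 kcal/mol above the minimum at the reactant end of the path; S2-C1 is 2.94 Å long (bond order 0.13). For the step as a whole, the calculation gives a reaction energy of 23.1 kcal/mol between the minima at the two ends of the path, in electronic energy at B3LYP-D3(BJ)/def2-SVP in the gas phase.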